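`C[S@:4](=[O:3])[S:8][CH2:2]c1ccccc1>>C[S:4][OH:3].c1ccc([CH:2]=[S:8])cc1`

`CC(C)(C)[CH2:2][S:8][S@@:4](C)=[O:3]>>C[S:4][OH:3].CC(C)(C)[CH:2]=[S:8]`

Each of the two reactions drawn here, read from left to right, is a syn elimination of a thiosulfinate over five centres, giving a thiocarbonyl compound and a sulfenic acid.

The single change between the two structures is the group on C2: a phenyl ring in the phenyl member, a tert-butyl group in the tert-butyl member. That group is bonded directly to C2, an atom that takes part in the bond changes, and the group's own bonds stay as drawn. Each reactant is a thiosulfinate with a methyl group on S4, which also carries O3 through a double bond and is joined by a single bond to S8. S8 is bonded in turn to C2, a methylene carbon that holds H2 and a second hydrogen. In both members the same bonds change. H2-C2 breaks and H2-O3 forms, and S8-S4 breaks in the same step. C2-S8 rises to a double bond, and S4-O3 drops to a single bond. The atoms H2, C2, S8, S4 and O3 make up a ring of five atoms at the transition state. One product, common to both members, is the sulfenic acid with the methyl group on S4 and with O3 carrying the former H2. The other is the thiocarbonyl compound with C2 doubly bonded to S8, and it keeps the phenyl ring or the tert-butyl group on C2.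

For either member a barrier is the height above the reactant at its lowest located minimum; no lower barrier is named where the two lie within 1.0 kcal/mol; both kinds of energy are computed on one set of geometries, optimised at B3LYP-D3(BJ)/def2-SVP, with the harmonic frequencies from there; the level B3LYP-D3(BJ)/def2-SVP and the gas phase apply to every barrier here; a zero-point-corrected energy holds the electronic energy and the zero-point energy of the harmonic vibrations. The barriers in electronic energy are 15.1 kcal/mol for the phenyl member and 16.5 kcal/mol for the tert-butyl member, a gap of 1.4 kcal/mol with the phenyl member as the lower. The phenyl member comes to a barrier of 11.5 kcal/mol in the zero-point-corrected energy, the tert-butyl member to one of 12.9 kcal/mol: the two lie 1.4 kcal/mol apart, and the phenyl member has the lower barrier. The change from electronic energy to the zero-point-corrected energy moves the phenyl member's barrier by -3.6 kcal/mol and the tert-butyl member's by -3.6 kcal/mol: taken as the tert-butyl member's barrier less the phenyl member's, the gap is +1.4 kcal/mol before the change and after, the same to the tenth. Across 64 counted pairs of 51 reactions in this class, the same change of the kind of energy moves a barrier by 3.5 kcal/mol in the median and a pair's gap by 0.1 kcal/mol, sizes without sign; eight of ten gaps move by 0.2 kcal/mol or less; counted over the 32 pairs whose gap is called in electronic energy: the same order in the zero-point-corrected energy in 30, the other order in none, too close to call in 2; the count takes in this pair too. When a further pair of the class is taken up, the gap in the zero-point-corrected energy is estimated as the gap in electronic energy, plus or minus 0.2 kcal/mol in eight cases of ten; against a gap's 0.1 kcal/mol, a barrier's own median move is 3.5 kcal/mol: twice as much or more; none of these numbers says how accurate the harmonic treatment is. With 0.0 kcal/mol, the move of this pair's gap lies within the allowance of 0.2 kcal/mol; the order of the two holds, with the phenyl member the lower in electronic energy as in the zero-point-corrected energy.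

How often such an estimate holds was counted on some computed cases of the class; for further cases it may hold less often.

A basis as small as def2-SVP describes oxidised sulfur poorly. The electronic barriers are better taken from ωB97M-V/def2-TZVP, which on the same geometries gives 25.9 kcal/mol for the phenyl member and 27.3 kcal/mol for the tert-butyl member.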